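`CC[S+:3]([CH2:5][CH3:9])[CH-:8]c1cccc([N+](=O)[O-])c1`

A: Start at sulfur. S3 carries a formal plus charge and three carbons: an ethyl group that stays put, the ethyl arm C5-C9, and C8. H9 sits on C9. C8 carries a formal minus charge and a phenyl ring with a nitro group at the meta position.

B: Write the step out.

A: `CC[S+:3]([CH2:5][CH3:9])[CH-:8]c1cccc([N+](=O)[O-])c1>>[CH2:9]=[CH2:5].CC[S:3][CH2:8]c1cccc([N+](=O)[O-])c1`

B: What do you call it?

A: As drawn, from left to right, this step is an alpha',beta elimination of a free sulfonium ylide over five centres, the ylide carbon taking the beta hydrogen, giving an alkene and a sulfide.

B: Which bonds change as drawn?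

A: H9-C8 forms. H9-C9 and C5-S3 break. C5-C9 rises to a double bond.

B: How hard should that be, judging from the structures alone?

A: The forecaster reasoned that C8 would act as an internal base. It expected only a moderate base, since the nitro group and the sulfonium centre should drain electron density from C8. It thought that taking a proton from an unactivated alkyl carbon would not be easy. The forecaster pictured one concerted motion through a cyclic arrangement, and it reasoned that the ethyl arm would have to bend to bring H9 close to C8.

B: And the energy of the whole step?

A: The forecaster argued that a zwitterion would give way to neutral molecules. It expected the new carbon-carbon pi bond and the benzylic carbon-hydrogen bond to outweigh the lost carbon-sulfur bond and the alkyl carbon-hydrogen bond, mistakenly taking the benzylic carbon-hydrogen bond to be stronger than the alkyl one, when it is in fact weaker. It thought the loss of the nitroaryl stabilization would trim the gain, but the step should still run clearly downhill.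

B: Then let us count. What is the convention?

A: Unless something else is named, barriers are counted from the reactant at its lowest located minimum and given in electronic energy, in the gas phase, at ωB97M-V/def2-TZVP//B3LYP-D3(BJ)/def2-SVP.

B: And the height of the saddle point?

A: The calculation arrives at a barrier of 23.7 kcal/mol at ωB97M-V/def2-TZVP//B3LYP-D3(BJ)/def2-SVP in the gas phase, in electronic energy, above the reactant at its lowest located minimum. The blind forecast of 30.0 kcal/mol for the barrier in electronic energy above the reactant at its lowest located minimum at ωB97M-V/def2-TZVP//B3LYP-D3(BJ)/def2-SVP in the gas phase turned out 6.3 kcal/mol too high.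

B: And counted from the minimum at the reactant end of the path?

A: That count comes to a barrier of 23.3 kcal/mol at ωB97M-V/def2-TZVP//B3LYP-D3(BJ)/def2-SVP in the gas phase, in electronic energy, above the minimum at the reactant end of the path.

B: Keep the geometries and change the method.

A: With the saddle point and the minima on both sides kept as optimised at B3LYP-D3(BJ)/def2-SVP, the barrier in electronic energy above the reactant at its lowest located minimum in the gas phase comes to 14.4 kcal/mol at B3LYP-D3(BJ)/def2-SVP, 15.1 kcal/mol at B3LYP-D3(BJ)/6-31G(d), 19.5 kcal/mol at M06-2X/6-31G(d), 19.5 kcal/mol at ωB97X-D/6-311+G(d,p) and 23.7 kcal/mol at ωB97M-V/def2-TZVP.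

B: Take them one at a time against the geometry's own level.

A: With B3LYP-D3(BJ)/def2-SVP as the reference, B3LYP-D3(BJ)/6-31G(d)//B3LYP-D3(BJ)/def2-SVP moves the barrier, counted from the reactant at its lowest located minimum, by no more than 0.7 kcal/mol, in electronic energy in the gas phase: the two values count as about the same.

B: The next one?

A: With B3LYP-D3(BJ)/def2-SVP as the reference, M06-2X/6-31G(d)//B3LYP-D3(BJ)/def2-SVP gives a barrier, counted from the reactant at its lowest located minimum, that is 5.1 kcal/mol higher, in electronic energy in the gas phase.

B: And the remaining one?

A: With B3LYP-D3(BJ)/def2-SVP as the reference, ωB97X-D/6-311+G(d,p)//B3LYP-D3(BJ)/def2-SVP gives a barrier, counted from the reactant at its lowest located minimum, that is 5.1 kcal/mol higher, in electronic energy in the gas phase.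

B: Where does the step lead?

A: It ends with a reaction energy of -20.2 kcal/mol at ωB97M-V/def2-TZVP//B3LYP-D3(BJ)/def2-SVP in the gas phase, in electronic energy, between the minima at the two ends of the path. It also carries a reaction energy of -21.1 kcal/mol at B3LYP-D3(BJ)/def2-SVP in the gas phase, in electronic energy, between the minima at the two ends of the path. Its remaining figure is a reaction energy of -18.1 kcal/mol at ωB97M-V/def2-TZVP//B3LYP-D3(BJ)/def2-SVP in the gas phase, in electronic energy, between the separate, relaxed molecules of the two sides. The blind forecast of -18.0 kcal/mol for the reaction energy in electronic energy between the separate, relaxed molecules of the two sides at ωB97M-V/def2-TZVP//B3LYP-D3(BJ)/def2-SVP in the gas phase turned out 0.1 kcal/mol too high, which counts as a hit.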